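At the reactant end of the path lie the two partners of this step, with every bond still as drawn on the left: `[CH2:9]=[S+:7][O-:5].Fc1c(F)c(F)c([C:3]#[CH:8])c(F)c1F>>Fc1c(F)c(F)c([C:3]2=[CH:8][O:5][S:7][CH2:9]2)c(F)c1F`

As drawn, from left to right, this step is a 1,3-dipolar cycloaddition of a sulfine (a thiocarbonyl oxide) to an alkyne.

The left partner, `[CH2:9]=[S+:7][O-:5]`, is a chain of three heavy atoms. The methylene end C9 is doubly bonded to S7, and S7 carries O5, with the formal positive charge on S7 and the formal negative charge on O5. The right partner, `[CH:8]#[C:3]c1c(F)c(F)c(F)c(F)c1F`, is a terminal alkyne. C3 and C8 share a triple bond, C8 carries a hydrogen, and C3 carries a benzene ring with five fluorine atoms on it.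

Two bonds form, C9-C3 and O5-C8. C9-S7 drops to a single bond, and C3-C8 drops to a double bond. A ring of five atoms closes in the drawn product, running C3, C8, O5, S7, C9 and back to C3, with S7 bonded to both C9 and O5.

Energies and bond orders now come in. Barriers are counted from the complex of the two partners; unless something else is named they are given in electronic energy, in the gas phase, at B3LYP-D3(BJ)/def2-SVP. By bond order is meant the Wiberg bond order in the IAO basis, by charge the IAO charge. Take the two pairs of atoms that must join, C9 with C3 and O5 with C8: where do they stand on the climb? 25% into the stretch of the path in which the bonds change, the electronic energy at B3LYP-D3(BJ)/def2-SVP in the gas phase stands at 18.7 kcal/mol above the complex of the two partners; C9-C3 is 2.46 Å long (bond order 0.18), O5-C8 is 2.12 Å long (0.24).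

Where along that stretch does the transition state lie? The transition state comes at 36% of the stretch of the path in which the bonds change. Judged by how far the bond changes have come, the transition state is early.

How high does it stand? The calculation finds a barrier in electronic energy above the complex of the two partners at B3LYP-D3(BJ)/def2-SVP in the gas phase that comes to 20.5 kcal/mol. Right beside it stands a barrier in electronic energy above the complex of the two partners at ωB97M-V/def2-TZVP//B3LYP-D3(BJ)/def2-SVP in the gas phase that comes to 27.6 kcal/mol.

C9-C3 joins the methylene end to the alkyne carbon that carries the ring. O5-C8 joins the oxygen to the alkyne carbon that carries the hydrogen. Do the two new bonds change together or one after the other? At the transition state, O5-C8 and C9-C3 are about equally far along. Along the path, C9-C3 is half changed at 50% of the stretch of the path in which the bonds change, and O5-C8 is half changed at 49% of that stretch.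

How many stages does the path have? The path has a single stage.

How do C9-C3 and O5-C8 stand once the saddle point is passed? 97% into the stretch of the path in which the bonds change, the electronic energy at B3LYP-D3(BJ)/def2-SVP in the gas phase stands at 41.3 kcal/mol below the complex of the two partners; C9-C3 is 1.64 Å long (bond order 0.95), O5-C8 is 1.40 Å long (1.06). At 97% of that stretch the path is not yet at its end: the energy there lies 17.2 kcal/mol above the minimum at the product end of the path. The step as drawn has a reaction energy in electronic energy between the minima at the two ends of the path at B3LYP-D3(BJ)/def2-SVP in the gas phase that comes to -58.5 kcal/mol. The def2-SVP basis is too small for the bonds of oxidised sulfur. On the same geometries the more reliable ωB97M-V/def2-TZVP gives this step a reaction energy of -47.6 kcal/mol.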